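On seeing `[C@H:4]1([C@H:1]([C@@H]([C@@H](O)[C@@H](O1)Oc1ccc(C(=O)OC)cc1)OCc1nnn[nH]1)[O:5][C:6](C)=[O:2])CO>>c1(O[C@@H]2O[C:4](=[CH:1][C@@H]([C@H]2O)OCc2nnn[nH]2)CO)ccc(cc1)C(=O)OC.[C:6](=[O:5])(C)[OH:2]`, the forecaster thought of one cyclic array of atoms.

The drawing shows a loss of acetic acid from an acetate.

What can be read off the drawing? C1 carries the acetate through O5, C4 carries H4 and the ring oxygen, and C4 is bonded to C1. O2-H4 forms, while C1-O5 and C4-H4 break. In the drawing, C6-O2 falls to a single bond, O5-C6 becomes double, and C4-C1 turns into a double bond.

The forecaster reasoned that the carbonyl oxygen O2 would take H4 from C4 while C1-O5 broke. In the forecaster's view the ring would have to flatten at a small cost. The forecaster assumed that C1-O5 would be well stretched, with partial cationic character on C1. The forecaster argued that the oxygens on the neighbours of C1 would disfavour that charge and raise the barrier somewhat. The ring oxygen on C4 should make H4 a little more acidic and help the forming enol ether, which would offset part of that rise. In the gas phase, the forecaster judged simple secondary acetates the right yardstick for the barrier. The forecaster expected a small free energy correction. The forecaster pictured H4 slightly closer to oxygen than to carbon.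

Two things have to be known: what the step costs, and how long the changing bonds are at the saddle point.

OrbMol v2 (a neural network potential) supplied the structures and energies. The potential stands in for ωB97M-V/def2-TZVPD. A small network taught on like steps at the potential's target DFT level adjusted the electronic energies and left the geometries unchanged. Gas-phase free energy (298 K and 1 atm, Grimme's treatment of low modes) is meant, counted from the reactant-side minimum.

So what does the step demand? The calculation arrives at a barrier that comes to 45.7 kcal/mol. The blind forecast of 45.0 kcal/mol for the barrier came out 0.7 kcal/mol too low. The path started from one initial conformer.

What separates the two sides of the drawing? The balance of the step is an energy of reaction of -1.4 kcal/mol between the minima at either end, with the products together as one complex.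

Now the bonds. Wiberg bond orders are those of GFN2-xTB.

What does the saddle point say about the three bonds that form or break? It has O2-H4 with a bond order of 0.38 in the transition structure, C1-O5 with a bond order of 0.30 and C4-H4 with a bond order of 0.43.

And the bonds whose order changes? The acetate carbon shows C6-O2 with a bond order of 1.44 and O5-C6 with a bond order of 1.44. Between the ring carbons stands C4-C1 with a bond order of 1.35.

Lengths remain to be asked about. Where does H4 sit relative to C4? The optimised structures give C4-H4 at 1.09 Å at the reactant end and a C4-H4 distance of 1.32 Å at the transition state.

What about its partner on the acetate? For this bond the computed pictures give O2-H4 at 0.98 Å in the path's last minimum beside O2-H4 at 1.30 Å at the saddle point. The guess of 1.28 Å for O2-H4 came out 0.02 Å too short.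

How long is the bond to the acetate at C1? The calculation sets a C1-O5 distance of 1.45 Å at the start of the path against a C1-O5 distance of 2.01 Å in the transition state. The guess of 2.20 Å for C1-O5 ended up 0.19 Å too long. Not drawn is a hydrogen bond at the end, from the former H4 to a hydroxyl oxygen. A hydrogen bond that is not drawn joins a hydroxyl hydrogen to O5 at all three points. The correction enters the electronic energy only, and the thermal terms are the potential's own.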